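`C[C:7](C)([OH:1])/[C:3](O)=[CH:8]/N`

C8-O1 has to be made and C7-O1 has to be broken, and you can find both in the reaction as drawn: `C[C:7](C)([OH:1])/[C:3](O)=[CH:8]/N>>C[C:7](C)=[C:3](O)[C@@H:8](N)[OH:1]`. A carbon-oxygen bond forms, a carbon-oxygen bond breaks, a carbon-carbon single bond becomes a double bond and a carbon-carbon double bond becomes a single bond: this pattern the step shares with the other members of its class, steps that start from one molecule, all from two public data sets, all recomputed alike. In the steps of one class the same bonds change and the same ones share an atom; the members have at most 10 non-hydrogen atoms. What do you have in front of you on the left? An open chain that is both an enol and an enamine, and it reacts alone, with no partner. C7 is a tertiary carbon: it bears two methyl groups and the hydroxyl oxygen O1, and a single bond joins it to C3. C3 bears a second hydroxyl group, and a double bond joins it to C8. C8 bears the amino group and one hydrogen. Where does O1 end up? On C8, two bonds along the chain from C7. At the saddle point the reacting atoms O1, C7, C3 and C8 form a ring of four atoms. In the same step C3-C8 drops to a single bond and C7-C3 rises to a double bond. What is new in the product? C8 is now a stereocentre carrying the hydroxyl group of O1, the amino group and one hydrogen, and the new alkene is a tetrasubstituted enol, with two methyl groups on C7 and a hydroxyl group on C3. Gas phase, electronic energies, barriers from the minimum at the reactant end of the path; the geometries come from B3LYP-D3(BJ)/def2-SVP. This step's barrier reads 57.1 kcal/mol at B3LYP-D3(BJ)/def2-SVP and 56.9 kcal/mol at ωB97M-V/def2-TZVP, a move by -0.2 kcal/mol. Eight of ten of the 302 steps of its class computed alike show a move between -1.5 kcal/mol and +4.4 kcal/mol, with a median of +0.7 kcal/mol: this step lies inside that span. A median move of +0.7 kcal/mol is less than the scatter around it: the allowance counts for more than the median; for a next step of this class computed alike, add the class's median to its barrier at B3LYP-D3(BJ)/def2-SVP and allow 3.7 kcal/mol either way for the barrier at ωB97M-V/def2-TZVP: eight of ten or more of the counted steps lay inside. With nothing added this step's barriers at B3LYP-D3(BJ)/def2-SVP and at ωB97M-V/def2-TZVP lie 0.2 kcal/mol apart; once the median is added the distance is 0.9 kcal/mol (the sum: 57.8 kcal/mol): within the allowance; on this step the median added makes the miss larger, not smaller. This step is itself among the 302 steps counted.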